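The hydrogen member: `FC(F)(F)[C:5]1=[C:1](C(F)(F)F)[C@@H:8]2O[C@H:9]1[CH:4]=[CH:3]2>>FC(F)(F)[C:5]#[C:1]C(F)(F)F.o1[cH:8][cH:3][cH:4][cH:9]1`. The 4-pyridyl member: `FC(F)(F)[C:5]1=[C:1](C(F)(F)F)[C@@:8]2(c3ccncc3)O[C@@H:9]1[CH:4]=[CH:3]2>>FC(F)(F)[C:5]#[C:1]C(F)(F)F.c1cc(-[c:8]2o[cH:9][cH:4][cH:3]2)ccn1`. Read from left to right, both reactions drawn here are of one class: each is a retro-Diels-Alder loss of an alkyne from a 7-oxanorbornadiene to a furan.

Both members share one bicyclic core: six carbon atoms, C1, C5, C9, C4, C3 and C8, make up a ring, and an oxygen atom bridges C8 and C9. A double bond joins C5 and C1, and each of these two atoms bears a trifluoromethyl group. A second double bond joins C3 and C4, each of which carries a hydrogen, and C9 also carries a hydrogen. In both members two bonds break, C8-C1 and C9-C5, and no bond forms. The C5-C1 double bond becomes a triple bond. C8-C3 and C4-C9, drawn single in the reactant, gain double-bond character in the five-membered ring made of C8, C3, C4, C9 and the oxygen, while C3-C4 drops to a single bond. The one group that is changed stands on C8. The hydrogen member has a hydrogen there; the 4-pyridyl member has a pyridine ring, attached through the carbon opposite its nitrogen. C8 is one of the two bridgehead atoms that lose a bond, so the group sits directly on a reacting atom. Each member gives the alkyne with its two trifluoromethyl groups. The second product of the hydrogen member is furan itself, and that of the 4-pyridyl member is a furan bearing the pyridine ring on C8, next to the oxygen.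

All barriers here are electronic energies from one level, B3LYP-D3(BJ)/def2-SVP; which barrier is the lower is said only for gaps over 1.0 kcal/mol; either member's barrier starts from the reactant at its lowest located minimum; each structure is the one optimised in the gas phase, with the solvent model added by a single-point calculation. The hydrogen member's barrier stands at 32.3 kcal/mol and the 4-pyridyl member's at 28.8 kcal/mol in the gas phase; between the two lies a gap of 3.5 kcal/mol, the 4-pyridyl member being the lower. For the hydrogen member the barrier in a conductor-like polarizable continuum model of acetonitrile is 32.8 kcal/mol, for the 4-pyridyl member it is 28.9 kcal/mol; between the two lies a gap of 3.9 kcal/mol, the 4-pyridyl member being the lower. The barriers move by +0.5 kcal/mol for the hydrogen member and by +0.1 kcal/mol for the 4-pyridyl member between the gas phase and the conductor-like model of acetonitrile; taken as the 4-pyridyl member's barrier less the hydrogen member's, the gap is -3.5 kcal/mol in the gas phase and -3.9 kcal/mol in the conductor-like model of acetonitrile, a move of 0.4 kcal/mol. Over 202 counted pairs, made of 157 reactions of this class, by size, the median move is 0.2 kcal/mol for a barrier and 0.3 kcal/mol for a gap, and eight gaps of ten move by 0.5 kcal/mol or less; among the 95 pairs with a called gap in the gas phase the order is the same in the conductor-like model of acetonitrile for 90, the other way round for none and too close to call for 5; this pair is one of those counted. As for a further pair of this class, take the gap in the gas phase as the estimate of the gap in the conductor-like model of acetonitrile, usually to within 0.5 kcal/mol; a barrier by itself moves by 0.2 kcal/mol in the median, no further than a gap (0.3 kcal/mol); these numbers leave aside how near the continuum model comes to the truth. Here the gap moves by 0.4 kcal/mol, which is within the allowance of 0.5 kcal/mol; the 4-pyridyl member has the lower barrier in the gas phase and in the conductor-like model of acetonitrile alike: the order holds.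

How often such an estimate holds was counted on some computed cases of the class; for further cases it may hold less often.

With the geometries unchanged, a better level, ωB97M-V/def2-TZVP, gives gas-phase barriers of 37.9 kcal/mol for the hydrogen member and 35.9 kcal/mol for the 4-pyridyl member.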